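Let us begin with what all four paths share. On the board stand the same two molecules every time, the dipole `CC(=O)/[CH:4]=[N+:7](\C)[CH2-:3]` and the alkene `C[CH:2]=[CH2:8]`. The dipole has a formal positive charge on N7 and a formal negative charge on C3, and C4 bears the acetyl group. The alkene has a methyl group on C2 and a methylene end at C8. Two new carbon-carbon bonds form in every path, and C2-C8 and C4-N7 each drop to a single bond. Every product as drawn holds a five-membered ring.

The fork lies in the pairing of the ends. One pairing forms C4-C2 and C3-C8, and the carbon bearing the acetyl group ends up bonded to the carbon bearing the methyl group: `CC(=O)/[CH:4]=[N+:7](\C)[CH2-:3].C[CH:2]=[CH2:8]>>CC(=O)[C@H:4]1[N:7](C)[CH2:3][CH2:8][C@H:2]1C`. The other pairing forms C4-C8 and C3-C2, and those two substituted carbons stay apart: `CC(=O)/[CH:4]=[N+:7](\C)[CH2-:3].C[CH:2]=[CH2:8]>>CC(=O)[C@@H:4]1[N:7](C)[CH2:3][C@H:2](C)[CH2:8]1`.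

Each pairing then comes in two shapes of transition state. In the endo shape the methyl group points to the side of the dipole's middle atom, and in the exo shape it points away from it. In all four transition states the carbonyl of the acetyl group is s-cis to the reacting C4-N7 double bond. The two reactions drawn above are the endo ones. The exo shape of the bonded pairing leads to `CC(=O)[C@H]1[C@H](C)CCN1C`, and the exo shape of the apart pairing leads to `CC(=O)[C@@H]1C[C@@H](C)CN1C`.

So we have three open questions. How far have the new bonds come at each transition state? How high is each barrier above the common zero? And can we separate the four paths at all?

Let us walk along each path to its saddle point. Bond orders are Wiberg bond orders in the IAO basis, at B3LYP-D3(BJ)/def2-SVP. We start with the bonded pairing in its endo shape: C4-C2 has made 24% of its change in bond order at the transition state of the endo substituted carbons bonded path, and C3-C8 has made 38% of its change in bond order. Taking both bonds, on average the two forming bonds stand at 31% of their change in bond order, with a synchronicity of 0.78 at the transition state of the endo substituted carbons bonded path.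

Now the apart pairing in its endo shape, where each end of the dipole has the other alkene carbon as partner: C4-C8 has made 25% of its change in bond order at the transition state of the endo substituted carbons apart path, and C3-C2 has made 34% of its change in bond order. Here on average the two forming bonds stand at 30% of their change in bond order, with a synchronicity of 0.85 at the transition state of the endo substituted carbons apart path.

We turn to the exo shape and take the bonded pairing again: C4-C2 has made 24% of its change in bond order at the transition state of the exo substituted carbons bonded path, and C3-C8 has made 35% of its change in bond order. For this saddle point, on average the two forming bonds stand at 29% of their change in bond order, with a synchronicity of 0.80 at the transition state of the exo substituted carbons bonded path.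

The apart pairing completes the set: C4-C8 has made 25% of its change in bond order at the transition state of the exo substituted carbons apart path, and C3-C2 has made 32% of its change in bond order. At this saddle point, on average the two forming bonds stand at 29% of their change in bond order, with a synchronicity of 0.87 at the transition state of the exo substituted carbons apart path. Looking along the whole row, the transition state is early in all four paths.

Now for the heights, and one convention goes on the board with them: unless something else is named, an energy here is an electronic energy at ωB97M-V/def2-TZVP on geometries from B3LYP-D3(BJ)/def2-SVP in the gas phase and a barrier is counted from the separated molecules. The calculation gives a barrier on the endo substituted carbons bonded path of 5.5 kcal/mol in electronic energy above the separated molecules at ωB97M-V/def2-TZVP//B3LYP-D3(BJ)/def2-SVP in the gas phase. Its companion comes to a barrier on the endo substituted carbons apart path of 5.8 kcal/mol in electronic energy above the separated molecules at ωB97M-V/def2-TZVP//B3LYP-D3(BJ)/def2-SVP in the gas phase. Next we write a barrier on the exo substituted carbons bonded path of 4.6 kcal/mol in electronic energy above the separated molecules at ωB97M-V/def2-TZVP//B3LYP-D3(BJ)/def2-SVP in the gas phase. Alongside it stands a barrier on the exo substituted carbons apart path of 5.0 kcal/mol in electronic energy above the separated molecules at ωB97M-V/def2-TZVP//B3LYP-D3(BJ)/def2-SVP in the gas phase.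

Can we name one path from these heights? We set two of them side by side: the barrier in electronic energy above the separated molecules at ωB97M-V/def2-TZVP//B3LYP-D3(BJ)/def2-SVP in the gas phase of the exo substituted carbons bonded path and that of the exo substituted carbons apart path lie 0.4 kcal/mol apart, which counts as about the same. In the calculation, the exo substituted carbons bonded path and the exo substituted carbons apart path lie too close to name a winner.

What about the two endo paths? The barrier in electronic energy above the separated molecules at ωB97M-V/def2-TZVP//B3LYP-D3(BJ)/def2-SVP in the gas phase on the endo substituted carbons apart path, 5.8 kcal/mol, and that on the endo substituted carbons bonded path, 5.5 kcal/mol, are about the same. And what do we see across the two shapes? The barrier in electronic energy above the separated molecules at ωB97M-V/def2-TZVP//B3LYP-D3(BJ)/def2-SVP in the gas phase of the exo substituted carbons bonded path and that of the endo substituted carbons bonded path lie 0.9 kcal/mol apart, which counts as about the same. Likewise, the barrier in electronic energy above the separated molecules at ωB97M-V/def2-TZVP//B3LYP-D3(BJ)/def2-SVP in the gas phase on the endo substituted carbons bonded path, 5.5 kcal/mol, and that on the exo substituted carbons apart path, 5.0 kcal/mol, are about the same. Another pair on the board: going from the endo substituted carbons apart path to the exo substituted carbons bonded path lowers the barrier in electronic energy above the separated molecules at ωB97M-V/def2-TZVP//B3LYP-D3(BJ)/def2-SVP in the gas phase by 1.2 kcal/mol, from 5.8 kcal/mol to 4.6 kcal/mol. Over all four, the calculation finds a range of 1.2 kcal/mol between the lowest and the highest value of the barrier in electronic energy above the separated molecules at ωB97M-V/def2-TZVP//B3LYP-D3(BJ)/def2-SVP in the gas phase in the series.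

Now we go to the far side of each path, where the ring stands closed. We write down a reaction energy of -60.0 kcal/mol in electronic energy between the separate, relaxed molecules of the two sides at ωB97M-V/def2-TZVP//B3LYP-D3(BJ)/def2-SVP in the gas phase on the endo substituted carbons bonded path. Beside it comes a reaction energy of -60.8 kcal/mol in electronic energy between the separate, relaxed molecules of the two sides at ωB97M-V/def2-TZVP//B3LYP-D3(BJ)/def2-SVP in the gas phase on the endo substituted carbons apart path. Then we have a reaction energy of -61.2 kcal/mol in electronic energy between the separate, relaxed molecules of the two sides at ωB97M-V/def2-TZVP//B3LYP-D3(BJ)/def2-SVP in the gas phase on the exo substituted carbons bonded path. The fourth entry is a reaction energy of -60.8 kcal/mol in electronic energy between the separate, relaxed molecules of the two sides at ωB97M-V/def2-TZVP//B3LYP-D3(BJ)/def2-SVP in the gas phase on the exo substituted carbons apart path.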